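Which bonds change in the step `C[C:5]1=[CH:3][CH2:2][C@@H:4]1C>>C/[C:5]([CH:3]=[CH2:2])=[CH:4]\C`, and how high is its barrier?

A methyl group sits on C5 and a second methyl group sits on C4, and these two carbons are joined to each other by a single bond. C2 is the methylene carbon of the ring and carries two hydrogens; C3 and C4 carry one hydrogen each, and C5 carries none. The ring of the reactant has four carbon atoms, running C5, C3, C2, C4, with a double bond between C5 and C3 and single bonds on its other three sides. C4 is the one stereocentre as drawn.

The step drawn here, read from left to right, is an electrocyclic ring opening of a cyclobutene.

The single bond C2-C4 breaks, which cuts the ring between the methylene carbon and the carbon bearing the second methyl group. C2-C3 rises to a double bond. C5-C4 rises to a double bond. C3-C5 drops to a single bond. No bond forms between atoms that stand apart in the reactant, and the drawn step has one reactant and one product. Each carbon keeps the hydrogens it had, and the two methyl groups stay on C5 and C4. New in the product is an open diene: C2 now ends the chain as a terminal methylene carbon, and C4, now a doubly bonded carbon in place of a stereocentre, bears its hydrogen and its methyl group on a double bond drawn with that methyl group cis to the methyl group on C5.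

B3LYP-D3(BJ)/def2-SVP for energies, geometries and harmonic frequencies alike, an ideal gas at 298.15 K and 1 atm; in this class one molecule passes through the saddle point, and barriers count from the reactant at its lowest located minimum. A Gibbs free energy of activation adds to the electronic barrier the changes in zero-point energy, thermal enthalpy and, times minus the temperature, entropy. 34.8 kcal/mol in electronic energy, 32.3 kcal/mol in free energy: a correction of -2.5 kcal/mol. One molecule keeps its translation and nearly all its rotation: the entropy term alone comes to -0.6 kcal/mol. 208 reactions of the class are counted: their median correction is -1.8 kcal/mol, and four of five run from -2.5 kcal/mol to -1.3 kcal/mol; here it lies at the lower end of that range. What to try on a further reaction of the class: take off 1.8 kcal/mol, allow a margin of 0.7 kcal/mol; at least four cases in five stayed inside that. Here: 33.0 kcal/mol with the median correction, 32.3 kcal/mol by the calculation: 0.7 kcal/mol apart, inside the margin.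

How often such an estimate holds was counted on some computed cases of the class; for further cases it may hold less often.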